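The bond to be made in `C/[C:9](O)=[CH:3]\[CH:4]=[O:8]>>C[C:9]1(O)[O:8][CH:4]=[CH:3]1` is C9-O8, and the bonds to be reworked are C9-C3, C4-C3 and C4-O8. A carbon-oxygen bond forms, a carbon-carbon single bond becomes a double bond, a carbon-carbon double bond becomes a single bond and a carbon-oxygen double bond becomes a single bond: this pattern the step shares with the other members of its class, steps that start from one molecule, all from a public data set, all recomputed alike. For the class it counts which bonds change and which of them share an atom, nothing else in the molecule; no member has more than 9 non-hydrogen atoms. The reactant is an open chain of four carbons, an enol joined to an aldehyde group. C9 carries the methyl group and the hydroxyl group and is double-bonded to C3. C3 bears one hydrogen and is singly bonded to C4, the aldehyde carbon, which bears one hydrogen and the carbonyl oxygen O8. As drawn, the methyl group and C4 stand on the same side of the C9-C3 double bond, with the hydroxyl group opposite C4. The new bond joins O8, the end of the chain, to C9, three bonds away along C4 and C3. At the saddle point the reacting atoms form a ring of four atoms. The product is a four-membered ring of one oxygen and three carbons, an oxete, with its only double bond between C3 and C4. C9 is now a saturated ring carbon bearing the methyl group, the hydroxyl group, O8 and C3; O8 is a ring ether oxygen between C9 and C4; C3 and C4 each bear one hydrogen. Barriers from the minimum at the reactant end of the path, in electronic energy, in the gas phase, on geometries optimised at B3LYP-D3(BJ)/def2-SVP. At M06-2X/def2-TZVP this step's barrier is 41.1 kcal/mol, at ωB97M-V/def2-TZVP 38.3 kcal/mol: a move by -2.8 kcal/mol. In its class, 123 steps computed alike, the same change comes to -2.5 kcal/mol in the median and to between -3.0 kcal/mol and -2.0 kcal/mol in eight of ten: this step lies inside that span. Take the barrier at M06-2X/def2-TZVP of a next step computed alike and add the median of its class; the barrier at ωB97M-V/def2-TZVP should lie within 0.5 kcal/mol of that: eight of ten or more of the counted steps lay inside. Left as it stands, this step's 41.1 kcal/mol at M06-2X/def2-TZVP lies 2.8 kcal/mol from its barrier at ωB97M-V/def2-TZVP; adding the median gives 38.6 kcal/mol and leaves 0.3 kcal/mol: within the allowance. This step is one of the 123 steps counted.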